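The problem as it is set: for the step `C/[CH:4]=[C:3](\C)O[CH:1]1N[CH:2]1[NH2:5]>>[H]/[N:5]=[CH:2]\N[CH:1]1O[C:3]1(C)[CH2:4]C`, how high is the barrier, and how do C1-C3 and C4-H5 compare in how far along each stands at the transition state? The convention is this: unless something else is named, an energy here is an electronic energy at B3LYP-D3/TZVP in the gas phase, and a barrier is counted from the reactant as the data set optimised it on its own. The energies are the RGD1 data set's own, at B3LYP-D3/TZVP; the set assigned the saddle point to this reaction with a trained classifier and reports no path followed from it at a DFT level; bond orders and charges are ours, at B3LYP-D3(BJ)/def2-SVP on the data set's geometries.

What has to be known before anything else? Which bonds change, and that can be read off the drawn structures. In the reactant, H5 sits on the amino nitrogen N5, which is bonded to C2. C2 and C1 are the two carbons of a three-membered ring with nitrogen, and C1 carries the oxygen that links it to C3. In the product, N5-H5 breaks and C4-H5 forms. C1-C2 breaks and C1-C3 forms, so the nitrogen ring is opened and a three-membered ring of C1, oxygen and C3 is closed. C2-N5 rises to a double bond, and C3-C4 drops to a single bond. The reacting atoms H5, N5, C2, C1, C3 and C4 make a ring of six atoms at the transition state.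

How high should such a step stand? The forecaster reasoned that opening one small ring would be roughly repaid by closing another, so that the reaction energy would give scant help. It reasoned that moving a saturated carbon and a hydrogen in one ring of six atoms should be demanding, and it expected poor overlap at the saddle point. It also thought that the enol ether oxygen would help the hydrogen onto C4. The calculation gives a barrier of 59.8 kcal/mol in electronic energy at B3LYP-D3/TZVP in the gas phase (above the reactant as the data set optimised it on its own). On that number, the blind forecast of 39.0 kcal/mol for the barrier in electronic energy at B3LYP-D3/TZVP in the gas phase (above the reactant as the data set optimised it on its own) came out 20.8 kcal/mol too low. The balance between the two sides comes out as a reaction energy of -16.7 kcal/mol in electronic energy at B3LYP-D3/TZVP in the gas phase (between the molecules of the two sides, each as the data set optimised it on its own). At this level, the step runs further downhill than the forecaster expected. For the way back the calculation gives a reverse barrier of 76.5 kcal/mol in electronic energy at B3LYP-D3/TZVP in the gas phase (above the product as the data set optimised it on its own).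

What does the saddle point look like at the two carbon-carbon bonds? The forecaster expected the breaking bond to be stretched but still held. It expected the forming bond to be the longer of the two, since it thought the carbon shift would be less advanced than the hydrogen shift. The calculation gives C1-C2 at 1.90 Å at the transition state and C1-C3 at 1.88 Å. On the breaking bond, the forecast of 2.10 Å for C1-C2 came out 0.20 Å too long. On the forming bond, the forecast of 2.20 Å for C1-C3 came out 0.32 Å too long. The hydrogen is found with N5-H5 at 1.26 Å and C4-H5 at 1.40 Å.

Lengths of different kinds of bond are hard to set side by side, so what measure answers the second question? Bond orders do, and here the charges are IAO charges and the bond orders are of Wiberg's kind, in the IAO basis, at B3LYP-D3(BJ)/def2-SVP on the data set's geometries. For the two forming bonds, the bond order of C4-H5 at the transition state, 0.40, and that of C1-C3, 0.44, are about the same. Taken as shares of each bond's own change, C1-C3 has made 46% of its change in bond order at the transition state, and C4-H5 has made 43% of its change in bond order. The calculation's statement on the pair is that C1-C3 and C4-H5 are about equally far along at the transition state. Over the whole set, on average the four forming and breaking bonds stand at 47% of their change in bond order at the transition state, and the calculation gives a synchronicity of 0.96 at the transition state.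

In short: a barrier of 59.8 kcal/mol in electronic energy at B3LYP-D3/TZVP in the gas phase (above the reactant as the data set optimised it on its own); C1-C3 and C4-H5 equally far along at the transition state.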